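Which bonds are new and which are altered when the two molecules of this step combine, and what stands at their reacting atoms? In `O=C1CC[N+:6](=[CH2:9])[N-:3]1.c1ccc([C:1]#[CH:7])nc1>>O=C1CC[N:6]2[CH2:9][C:1](c3ccccn3)=[CH:7][N:3]12`, N3 stands next to a ring carbonyl group, C9 is a methylene end on N6, C1 bears a pyridine ring through the ring carbon beside the pyridine nitrogen, and C7 bears one hydrogen. As drawn, from left to right, this step is a 1,3-dipolar cycloaddition of an azomethine imine to an alkyne. One molecule on the left is a five-membered ring built from N3, N6, two methylene carbons and a carbonyl carbon. N6 bears the formal positive charge and is joined to C9 by a double bond outside the ring. N3 bears the formal negative charge and is bonded to N6 and to the carbonyl carbon. The other molecule on the left is an alkyne, with a triple bond between C1 and C7. The molecule on the right has no formal charges and holds two five-membered rings that share N3 and N6. Its new ring runs through N6, C9, C1, C7 and N3. Two bonds form: C9-C1 joins the methylene end to the alkyne carbon that bears the pyridine ring, and N3-C7 joins the negatively charged nitrogen to the alkyne carbon that bears the hydrogen. No bond breaks. C9-N6 drops to a single bond, and C1-C7, drawn triple on the left, is drawn double on the right.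

A reaction energy is the difference between the separate, relaxed molecules of the two sides; the two levels differ in how the energy is computed, not in the structures: the geometries are those of B3LYP-D3(BJ)/def2-SVP; all energies are electronic energies in the gas phase. From B3LYP-D3(BJ)/def2-SVP to B3LYP-D3(BJ)/def2-TZVP this step's reaction energy goes from -66.8 kcal/mol to -57.0 kcal/mol; the shift is +9.8 kcal/mol. Over 448 counted steps of this class, the median shift is +9.2 kcal/mol, with eight of ten between +8.2 kcal/mol and +10.2 kcal/mol; this step, not one of those counted, lies inside that span. For a further step in this class, add 9.2 kcal/mol to its reaction energy at B3LYP-D3(BJ)/def2-SVP to estimate the one at B3LYP-D3(BJ)/def2-TZVP, usually to within 1.0 kcal/mol, as far as that span reaches from the median; the margin is on the shift between the two levels alone, not on how accurate either level is. On this step: -66.8 kcal/mol plus 9.2 kcal/mol gives -57.6 kcal/mol; the value computed at B3LYP-D3(BJ)/def2-TZVP is -57.0 kcal/mol; the two values lie 0.6 kcal/mol apart, inside the margin; if the 9.2 kcal/mol is left out, the gap comes to 9.8 kcal/mol.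

How often such an estimate holds was counted on some computed cases of the class; for further cases it may hold less often.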